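Which bonds have to be made and broken in `[CH:3]#[N+:8][S-:9].C/[CH:5]=[N:6]/c1ccccc1>>C[C@@H:5]1[CH:3]=[N:8][S:9][N:6]1c1ccccc1`, and what margin belongs on a further step of its class?

As drawn, from left to right, this step is a 1,3-dipolar cycloaddition of a nitrile sulfide to an imine. This way round is one of two ways in which these two partners could add; calculation alone does not settle which way such partners take in an experiment.

C3-C5 and S9-N6 are the two bonds to make, the first joining a carbon of each partner and the second joining the sulfur of the left molecule to the imine nitrogen. Neither partner falls apart, as no bond between two atoms breaks outright. C3-N8 is a triple bond on the left and a double bond on the right, and C5-N6 drops to a single bond.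

The nitrile sulfide is a chain of three heavy atoms: C3 carries one hydrogen and is joined to N8, which bears a formal positive charge, and N8 is joined to S9, which bears a formal negative charge. The imine has a methyl group and a hydrogen on C5 and a phenyl group on N6, and it is drawn with the methyl and phenyl groups on opposite sides of C5-N6.

The product is a five-membered ring of C5, C3, N8, S9 and N6, with no formal charge on any atom. In it C5 is a stereocentre, bound to the methyl group, a hydrogen, C3 and N6, and the product is drawn as a single enantiomer. S9 has two neighbours, N8 and N6, and N6 has three: C5, S9 and a carbon of the phenyl group.

The comparison is of electronic energies in the gas phase; one set of geometries, optimised at B3LYP-D3(BJ)/def2-SVP, serves both levels; each reaction energy is taken between the separate, relaxed molecules of the two sides. This step's reaction energy is -31.0 kcal/mol at M06-2X/def2-TZVP and -35.4 kcal/mol at ωB97M-V/def2-TZVP: the reaction energy shifts by -4.4 kcal/mol. Within the class, over 69 counted steps, the shift has a median of -4.5 kcal/mol, eight of ten from -5.3 kcal/mol to -3.7 kcal/mol; this step, not one of those counted, lies inside that span. For a further step in this class, the estimate of the reaction energy at ωB97M-V/def2-TZVP is the value at M06-2X/def2-TZVP less 4.5 kcal/mol; the margin is 0.8 kcal/mol, as far as that span reaches from the median; the margin is on the shift between the two levels alone, not on how accurate either level is. On this step: -31.0 kcal/mol less 4.5 kcal/mol gives -35.5 kcal/mol, against -35.4 kcal/mol at ωB97M-V/def2-TZVP; 0.1 kcal/mol apart, inside the margin.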